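`CN(C)C(=O)[C@@H:5](C)[CH2:3][O:1][C:4](C)=[O:9]>>C[C:4]([OH:9])=[O:1].CN(C)C(=O)[C:5](C)=[CH2:3]`

`CC(=O)N(C)[C@H:5](C)[CH2:3][O:1][C:4](C)=[O:9]>>C[C:4]([OH:9])=[O:1].CC(=O)N(C)[C:5](C)=[CH2:3]`

The two reactions drawn here belong to one class: read from left to right, each is an ester pyrolysis (syn elimination of an acid from a carboxylic or carbonic ester).

One change between the two structures: the group on C5. The dimethylcarbamoyl member has a dimethylcarbamoyl group there, bonded to C5 through its carbonyl carbon; the acetyl(methyl)amino member has an acetyl(methyl)amino group there, bonded to C5 through its nitrogen. Everything else is shared. Each molecule is an acetate ester: C4 carries a methyl group, the carbonyl oxygen O9 and the ester oxygen O1; O1 is bonded to the methylene carbon C3; C3 is bonded to C5; C5 also carries a methyl group and H5. The bond changes are the same in both members. H5 passes from carbon to oxygen: H5-C5 breaks and H5-O9 forms. C3-O1 breaks. C5-C3 rises to a double bond, O1-C4 rises to a double bond, and C4-O9 drops to a single bond. The reacting atoms form a ring of six atoms at the transition state. Note for later: the changed group sits directly on C5, a reacting atom, the one that loses H5 and gains the double bond to C3. Products in both: acetic acid, with the former H5 on O9, plus an alkene with its methylene end C3 double-bonded to C5, and C5 still bearing its methyl group and the changed group.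

No lower barrier is named where the two lie within 1.0 kcal/mol; the numbers compared are barriers at B3LYP-D3(BJ)/def2-SVP in the gas phase; one set of geometries, from B3LYP-D3(BJ)/def2-SVP, serves both kinds of energy, and the harmonic frequencies come from there too; a barrier means, for both members, the height above the reactant at its lowest located minimum; the zero-point-corrected energy is the electronic energy plus the zero-point energy of the harmonic vibrations.

For the dimethylcarbamoyl member the barrier in electronic energy is 48.6 kcal/mol, for the acetyl(methyl)amino member it is 50.5 kcal/mol: the two lie 1.9 kcal/mol apart, and the dimethylcarbamoyl member has the lower barrier.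

The dimethylcarbamoyl member comes to a barrier of 43.4 kcal/mol in the zero-point-corrected energy, the acetyl(methyl)amino member to one of 45.0 kcal/mol, a gap of 1.6 kcal/mol with the dimethylcarbamoyl member as the lower.

From electronic energy to the zero-point-corrected energy the dimethylcarbamoyl member's barrier moves by -5.2 kcal/mol and the acetyl(methyl)amino member's by -5.5 kcal/mol; with its sign, as the acetyl(methyl)amino member's barrier less the dimethylcarbamoyl member's, the gap reads +1.9 kcal/mol and then +1.6 kcal/mol: a move of 0.3 kcal/mol.

Over 157 counted pairs, made of 169 reactions of this class, a barrier's move has a median size of 4.6 kcal/mol, a gap's move one of 0.2 kcal/mol, and eight of ten gaps move by no more than 0.4 kcal/mol; of the 105 pairs whose gap is called in electronic energy, the order in the zero-point-corrected energy is the same in 102, the reverse in none and too close to call in 3; this pair is among those counted.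

Turning to a further pair of the class, carry the gap over from electronic energy to the zero-point-corrected energy unchanged and allow 0.4 kcal/mol, which covers eight cases of ten; the barriers themselves move at least twice as far: 4.6 kcal/mol in the median against 0.2 kcal/mol; how true the harmonic treatment is lies outside these numbers.

This pair's gap moves by 0.3 kcal/mol, within the allowance of 0.4 kcal/mol; the dimethylcarbamoyl member has the lower barrier in electronic energy and in the zero-point-corrected energy alike: the order holds.

How often such an estimate holds was counted on some computed cases of the class; for further cases it may hold less often.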